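`CCC[C:3]#[N+:8][S-:5].c1ccc([C:1]#[CH:2])nc1>>CCC[c:3]1[n:8][s:5][cH:2][c:1]1-c1ccccn1`

`COC(=O)C[C:3]#[N+:8][S-:5].c1ccc([C:1]#[CH:2])nc1>>COC(=O)C[c:3]1[n:8][s:5][cH:2][c:1]1-c1ccccn1`

The two reactions shown share their class: either one, taken from left to right as drawn, is a 1,3-dipolar cycloaddition of a nitrile sulfide to an alkyne.

The single change between the two reactions is the group on C3: a propyl group in the propyl member, a (methoxycarbonyl)methyl group in the (methoxycarbonyl)methyl member. In each member the left-hand side holds two separate molecules. One is a nitrile sulfide, a chain of C3, N8 and S5 with a triple bond C3-N8, a positive formal charge on N8 and a negative formal charge on S5. The other, the same in both members, is an alkyne whose triple bond joins C1 and C2; C2 carries a hydrogen atom, and C1 carries a pyridine ring, attached through the carbon next to the ring nitrogen. The right-hand side of each member is one neutral molecule, an isothiazole, whose ring has five atoms. That ring runs C3, N8, S5, C2, C1 and closes back on C3. Two bonds are new on the right-hand side: C3-C1 and S5-C2. The triple bonds C3-N8 and C1-C2 are gone, each pair of atoms now joined by a ring bond, and the two formal charges are gone as well. The changed group sits directly on C3 on both sides: on the left-hand side on the nitrile sulfide carbon, on the right-hand side on the ring carbon joined to C1 and N8. In both members a methylene carbon is the atom attached to C3; the ester group of the (methoxycarbonyl)methyl group stands one atom further off, on that methylene carbon.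

The four reaction energies are electronic energies, computed at B3LYP-D3(BJ)/def2-SVP; structures are not part of the comparison: reactants and products are the gas-phase ones in both media; lower means more negative or less positive, and a lower member is named only where the two differ by more than 1.0 kcal/mol; one definition serves both members: right-hand side less left-hand side, taken between the separate, relaxed molecules of the two sides. The propyl member's reaction energy in the gas phase amounts to -82.7 kcal/mol, the (methoxycarbonyl)methyl member's to -88.4 kcal/mol: a difference of 5.7 kcal/mol, and the (methoxycarbonyl)methyl member lies lower. Taken in a conductor-like polarizable continuum model of acetonitrile, the reaction energy is -76.4 kcal/mol in the propyl member's case and -82.8 kcal/mol in the (methoxycarbonyl)methyl member's: the (methoxycarbonyl)methyl member is lower in reaction energy by 6.4 kcal/mol. On paper, the (methoxycarbonyl)methyl member's reaction forwards and the propyl member's backwards add up to an exchange, whose energy is the (methoxycarbonyl)methyl member's reaction energy less the propyl member's. The propyl member's reaction energy shifts by +6.3 kcal/mol between the gas phase and the conductor-like model of acetonitrile; the (methoxycarbonyl)methyl member's shifts by +5.6 kcal/mol; the difference was -5.7 kcal/mol and becomes -6.4 kcal/mol: a change of 0.7 kcal/mol. In this class, where 363 pairs of 281 reactions are counted, the median shift of a reaction energy is 3.5 kcal/mol in size, the median change of a difference 0.4 kcal/mol; eight in ten differences change by 1.0 kcal/mol or less; a lower member can be named in the gas phase in 186 pairs: in the conductor-like model of acetonitrile the same member is lower in 168, the other in 6, and the call is too close in 12; this pair is part of that count. If a further pair from the class is to be judged, no correction is applied: the difference in the gas phase is taken over in the conductor-like model of acetonitrile, and eight times out of ten that misses by 1.0 kcal/mol or less; of the 186 ranked pairs the ranking survives in 168; for a single reaction energy the median shift is 3.5 kcal/mol, two times the difference's 0.4 kcal/mol or more; what is measured is the change of medium, not the error of the continuum model. For this pair the rule is off by 0.7 kcal/mol, a miss within the 1.0 kcal/mol that covers eight pairs in ten; in the gas phase as in the conductor-like model of acetonitrile, the lower reaction energy belongs to the (methoxycarbonyl)methyl member.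

How often such an estimate holds was counted on some computed cases of the class; for further cases it may hold less often.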